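Start at the reactant end of the path, with every atom still bonded as drawn. The step is written as `CC(C)C[C:9]#[N+:7][N-:5][CH:6]=[C:1](C)[CH3:8]>>CC(C)C/[CH:9]=[N:7]/[N:5]=[CH:6]\[C:1](C)=[CH2:8]`. The step drawn here, read from left to right, is a [1,6] shift of hydrogen from a methyl group, cis to the dipole on the far carbon of the vinyl group, to the nitrile carbon of an N-vinyl nitrile imine, giving an azine. This shift is one of two rival steps of this nitrile imine, and this calculation does not show it to beat the other, ring closure to a 4H-pyrazole.

Read the left side atom by atom. C9 is the nitrile carbon: it carries the isobutyl group and is joined by a triple bond to N7. N7 carries the formal plus charge, and its neighbour N5 carries the formal minus charge. N5 is bonded to C6, a carbon with one hydrogen, and C6 is joined by a double bond to C1. C1 bears two methyl groups. One of them is labelled: its carbon is C8, and H8 is one of its three hydrogens. Counting from C8 through C1, C6, N5 and N7 to C9 gives a chain of six atoms, and H8 has to travel from one end of that chain to the other.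

Now the right side, `[CH2:8]=[C:1](C)/[CH:6]=[N:5]\[N:7]=[CH:9]\CC(C)C`. C9 holds the former H8 and keeps its isobutyl group, and C8 is a methylene end on C1. One bond forms, H8-C9, and one breaks, H8-C8. The drawing around them changes as well: C8-C1 rises to a double bond, C1-C6 drops to a single bond, C6-N5 rises to a double bond, and N7-C9 is drawn triple on the left and double on the right. Both formal charges are gone on the right side.

The setting, unless another is named: electronic energy, B3LYP-D3(BJ)/def2-SVP, the gas phase, with a barrier measured from the minimum at the reactant end of the path. The bond orders are of Wiberg's kind, in the IAO basis.

Take H8 with C8 and C9: once 3% of the stretch of the path in which the bonds change lies behind, the electronic energy at B3LYP-D3(BJ)/def2-SVP in the gas phase has come to 8.9 kcal/mol above the minimum at the reactant end of the path; H8-C9 measures 1.99 Å (bond order 0.05), H8-C8 measures 1.11 Å (0.90).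

Where does the transition state lie? The transition state is reached at 54% of the stretch of the path in which the bonds change. Look again at H8: once 54% of the stretch of the path in which the bonds change lies behind, the electronic energy at B3LYP-D3(BJ)/def2-SVP in the gas phase has come to 21.0 kcal/mol above the minimum at the reactant end of the path; H8-C9 measures 1.36 Å (bond order 0.45), H8-C8 measures 1.36 Å (0.48).

The point at 54% of that stretch is not the path's end: its energy stands 41.0 kcal/mol above the minimum at the product end of the path. The whole step comes with a reaction energy of -20.0 kcal/mol at B3LYP-D3(BJ)/def2-SVP in the gas phase, in electronic energy, between the minima at the two ends of the path.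

How high is the barrier that H8 has to cross? The calculation gives a barrier of 21.0 kcal/mol at B3LYP-D3(BJ)/def2-SVP in the gas phase, in electronic energy, above the minimum at the reactant end of the path. Beside it stands a barrier of 22.1 kcal/mol at ωB97M-V/def2-TZVP//B3LYP-D3(BJ)/def2-SVP in the gas phase, in electronic energy, above the minimum at the reactant end of the path.

Is the transition state early, central or late? Early or late is judged here by the bond orders: on average the two forming and breaking bonds have come 49% of their way at the transition state (early under 40%, late over 60%), which makes it central; the place on the way, in per cent of the stretch, is a second measure. Along the path the bonds change in one stage.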